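What sits at the reacting atoms of this step, and which bonds change there?

Let us read it straight from the drawing, `C[C:9]#[N+:1][S-:7].FC(F)(F)[N:6]=[CH2:4]>>C[C:9]1=[N:1][S:7][CH2:4][N:6]1C(F)(F)F`, where a methyl group sits on C9, a trifluoromethyl group sits on N6, and C4 is a methylene end with its two hydrogens. As drawn, from left to right, this step is a 1,3-dipolar cycloaddition of a nitrile sulfide to an imine.

Take the left side one molecule at a time. The nitrile sulfide `C[C:9]#[N+:1][S-:7]` is a chain running from C9 through N1 to S7, with a formal positive charge on N1 and a formal negative charge on S7. The imine `FC(F)(F)[N:6]=[CH2:4]` is the second molecule, and its reacting atoms are the two ends of the N6-C4 double bond.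

The right side holds one molecule, `CC1=NSCN1C(F)(F)F`, which has a five-membered ring of one sulfur, two nitrogen and two carbon atoms.

Now compare the bonds, side by side. Two bonds are new on the right: C9-N6 forms between the nitrile carbon and the imine nitrogen, and S7-C4 forms between the sulfur and the methylene carbon. No pair of atoms bonded on the left comes apart on the right. C9-N1, drawn as a triple bond on the left, stands as a double bond on the right, and N6-C4 drops to a single bond. The formal charges on N1 and S7 are gone on the right.

Throughout this class two molecules become one; the level is B3LYP-D3(BJ)/def2-SVP in the gas phase, for geometries and harmonic frequencies too; for both reaction energies the reactant side's energy is taken off the product side's: a difference between the separate, relaxed molecules of the two sides; 298.15 K, every species an ideal gas at 1 atm. In electronic energy the reaction energy is -42.5 kcal/mol, in free energy -26.3 kcal/mol: this step's correction comes to +16.2 kcal/mol. By itself the entropy term is +13.5 kcal/mol: of two molecules' translation and rotation only one molecule's is left in the product; the remaining +2.7 kcal/mol of the correction comes from zero-point energy and thermal enthalpy. Taking every class together, over 22,021 computed steps in which two molecules become one, none larger than 28 non-hydrogen atoms, around a median of +18.1 kcal/mol, four in five of the corrections lie from +16.1 kcal/mol to +19.7 kcal/mol; without a class to go by, the estimate is the electronic reaction energy plus 18.1 kcal/mol, give or take 2.0 kcal/mol. The margin is too narrow for some kinds of joining, though, whose correction is only about 15 kcal/mol. In this one class 69 steps are counted: median correction +17.5 kcal/mol, four fifths of them between +15.9 kcal/mol and +18.8 kcal/mol; the step told here stands inside that range. The class's rule gives a further step's reaction energy in free energy as its electronic reaction energy plus 17.5 kcal/mol, give or take 1.6 kcal/mol (how far that range reaches from its median); the margins told here describe the correction's spread, not the reaction energy's accuracy. For this step the count of molecules alone leads to -24.4 kcal/mol, the calculation to -26.3 kcal/mol: a gap of 1.9 kcal/mol, inside the count's margin of 2.0 kcal/mol. With the class known, -42.5 kcal/mol plus 17.5 kcal/mol comes to -25.0 kcal/mol, which leaves 1.3 kcal/mol to the computed -26.3 kcal/mol, inside the class's margin of 1.6 kcal/mol; on this step the class's rule is the closer of the two.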